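Student: How much does the barrier of this step differ from one level of theory to another, when the structures stay as they are?

Tutor: Let us begin with the bonds that have to change in `Clc1ccccc1C[S@@H+:8][SiH2-:2]>>Clc1ccccc1C[S:8][SiH3:2]`: Si2-H8 forms and S8-H8 breaks. H8 is the atom shared by both of them. In the reactant, S8 bears a formal positive charge and three bonds, to H8, to Si2 and to the methylene carbon of the chlorinated benzyl group. Si2 bears a formal negative charge and two hydrogens of its own. In the product, both formal charges are gone, S8 has two bonds and Si2 has three hydrogens. The chlorinated ring is drawn alike on both sides.

As drawn, from left to right, this step is a shift of a hydrogen from sulfur to silicon in the Lewis adduct of a silylene with a single thiol molecule, the second half of the insertion into the S-H bond, computed in the gas phase.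

The saddle point and the minima on both sides were optimised at B3LYP-D3(BJ)/def2-SVP, and every other level here is a single point on those geometries. That leaves three questions. How high is the barrier at the geometry's own level? What do the single points give? How large is the gap between each single point and the geometry's own level?

Unless something else is named, an energy here is an electronic energy at B3LYP-D3(BJ)/def2-SVP in the gas phase and a barrier is counted from the reactant at its lowest located minimum. On that footing, the step has a barrier of 17.3 kcal/mol at B3LYP-D3(BJ)/def2-SVP in the gas phase, in electronic energy, above the reactant at its lowest located minimum. Now take the single points one by one. The first of them gives a barrier of 19.8 kcal/mol at B3LYP-D3(BJ)/6-31G(d)//B3LYP-D3(BJ)/def2-SVP in the gas phase, in electronic energy, above the reactant at its lowest located minimum. The second, with another functional on those geometries, gives a barrier of 21.1 kcal/mol at M06-2X/6-31G(d)//B3LYP-D3(BJ)/def2-SVP in the gas phase, in electronic energy, above the reactant at its lowest located minimum. The third gives a barrier of 19.0 kcal/mol at ωB97X-D/6-311+G(d,p)//B3LYP-D3(BJ)/def2-SVP in the gas phase, in electronic energy, above the reactant at its lowest located minimum.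

Now for the two ends of the step, the reactant and the product. For this pair of minima, the calculation yields a -42.3 kcal/mol reaction energy at B3LYP-D3(BJ)/def2-SVP in the gas phase, in electronic energy, between the reactant and the product, each at its lowest located minimum. The first single point brings a -43.5 kcal/mol reaction energy at B3LYP-D3(BJ)/6-31G(d)//B3LYP-D3(BJ)/def2-SVP in the gas phase, in electronic energy, between the reactant and the product, each at its lowest located minimum. The second brings a -45.7 kcal/mol reaction energy at M06-2X/6-31G(d)//B3LYP-D3(BJ)/def2-SVP in the gas phase, in electronic energy, between the reactant and the product, each at its lowest located minimum. The third brings a -45.4 kcal/mol reaction energy at ωB97X-D/6-311+G(d,p)//B3LYP-D3(BJ)/def2-SVP in the gas phase, in electronic energy, between the reactant and the product, each at its lowest located minimum.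

Back to the saddle point, and to the gap you asked about, taking the single points in the same sequence. With B3LYP-D3(BJ)/def2-SVP as the reference, B3LYP-D3(BJ)/6-31G(d)//B3LYP-D3(BJ)/def2-SVP gives a barrier, counted from the reactant at its lowest located minimum, that is 2.5 kcal/mol higher, in electronic energy in the gas phase. Turning to the second single point, with B3LYP-D3(BJ)/def2-SVP as the reference, M06-2X/6-31G(d)//B3LYP-D3(BJ)/def2-SVP gives a barrier, counted from the reactant at its lowest located minimum, that is 3.8 kcal/mol higher, in electronic energy in the gas phase. For the third single point, with B3LYP-D3(BJ)/def2-SVP as the reference, ωB97X-D/6-311+G(d,p)//B3LYP-D3(BJ)/def2-SVP gives a barrier, counted from the reactant at its lowest located minimum, that is 1.7 kcal/mol higher, in electronic energy in the gas phase.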